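Given `CC/[N:5]=[C:9](\C)[N:8](C)[C:1](=O)c1ccoc1>>CC[N:5](/[C:9](C)=[N:8]/C)[C:1](=O)c1ccoc1`, which bonds have to be made and which have to be broken?

C1-N5 has to be made and C1-N8 has to be broken. The step drawn here, read from left to right, is a 1,3-shift of an acyl group between the two nitrogens of an amidine.

Take the reactant atom by atom. C9 is the central carbon of the amidine and carries a methyl group. It is joined to N5 by a double bond and to N8 by a single bond. N5 carries an ethyl group. N8 carries a methyl group and the acyl group, whose carbon is C1. C1 is a carbonyl carbon, and its remaining bond goes to a five-membered furan ring, at a ring carbon that has no bond to the ring oxygen. In the product, N5 has three single bonds, to the ethyl group, to C1 and to C9, and N8 has its methyl group and C9 as its two neighbours. N8-C9 rises to a double bond, and C9-N5 drops to a single bond.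

One level serves throughout, B3LYP-D3(BJ)/def2-SVP, and the energies are electronic; every barrier is taken from the reactant at its lowest located minimum; nothing was optimised in a solvent model: the gas-phase geometries are kept, and the energy in such a model is computed on them as they are. The barrier of this step is 29.3 kcal/mol in the gas phase, 27.4 kcal/mol in a conductor-like polarizable continuum model of toluene, a shift of -1.9 kcal/mol with the change of medium. Looking at all 86 counted steps of this class, a median shift of -1.1 kcal/mol is found, and a span of -2.0 kcal/mol to -0.4 kcal/mol for eight of ten; this step belongs to those counted and lies within that span. For a further step that belongs to this class, to get the barrier in the conductor-like model of toluene, take 1.1 kcal/mol off the one in the gas phase, plus or minus 0.9 kcal/mol, the farthest that the span runs from its median; the margin is on the shift alone, not on how true the continuum model is; with 0.9 kcal/mol of margin on 1.1 kcal/mol, eight cases of ten share the sign of the shift, while its size runs from -2.0 kcal/mol to -0.4 kcal/mol. Carried out on this step, the rule gives 29.3 kcal/mol less 1.1 kcal/mol, that is 28.2 kcal/mol; the barrier computed in the conductor-like model of toluene is 27.4 kcal/mol, a distance of 0.8 kcal/mol, inside the margin; with nothing taken off the gap would be 1.9 kcal/mol.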